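At the reactant end of the path, before any bond has started to change, the two partners are still separate molecules, and the reaction as drawn is `C/[N+:7]([O-:4])=[CH:2]/c1ccc(Cl)cc1.C1[CH:1]=[CH:9]1>>C[N:7]1[O:4][C@H:9]2C[C@H:1]2[C@H:2]1c1ccc(Cl)cc1`. As drawn, from left to right, this step is a 1,3-dipolar cycloaddition of a nitrone to an alkene. The nitrone `C/[N+:7]([O-:4])=[CH:2]/c1ccc(Cl)cc1` holds its three reacting atoms in a row: O4 is bonded to N7, and N7 is joined by a double bond to C2. N7 bears the formal positive charge and O4 the formal negative charge. N7 also carries a methyl group, and O4 carries nothing further. C2 carries one hydrogen and a para-chlorophenyl group. The alkene `C1[CH:1]=[CH:9]1` is cyclopropene: its double bond C1-C9 lies in a three-membered ring, closed by one methylene carbon. C1 and C9 each carry one hydrogen and are each bonded to that methylene carbon, so the two alkene carbons are alike as drawn, and the labels tell them apart by what they meet in the reaction. Two bonds form between the molecules: C2-C1 joins the aryl-bearing carbon of the nitrone to one alkene carbon, and O4-C9 joins the nitrone oxygen to the other. No bond breaks as drawn. C2-N7 drops to a single bond, and C1-C9 drops to a single bond. N7-O4 is drawn as a single bond on both sides of the arrow. The formal charges on N7 and O4 are absent from the product `C[N:7]1[O:4][C@H:9]2C[C@H:1]2[C@H:2]1c1ccc(Cl)cc1`. Its drawn structure has a five-membered ring of N7, O4, C9, C1 and C2, which shares C1-C9 with the three-membered ring, and the methylene carbon remains in that three-membered ring. N7 still bears the methyl group, C2 bears the para-chlorophenyl group and one hydrogen, and C1 and C9 bear one hydrogen each. At the saddle point the reacting atoms C1, C2, N7, O4 and C9 form a ring of five atoms, and the transition state is exo. What remains to be located is that saddle point on the path joining the two ends. At B3LYP-D3(BJ)/def2-SVP in the gas phase: electronic energies, counted from the complex of the two partners; a bond's progress is the share made of its change in Wiberg bond order between the path's two ends. 11.3 kcal/mol up to the saddle point, -40.6 kcal/mol from end to end of the path. The saddle point has C2-C1 at 2.35 Å (bond order 0.27) and O4-C9 at 2.13 Å (bond order 0.30). The 415 steps of its class, computed alike, have a median of 39% for how far the two forming bonds have come at the saddle point, and eight of ten lie between 30% and 42%; here it is 29% on the mean: this step lies at the lower edge of that span, within a point of its end. These steps split at their median reaction energy, -20.9 kcal/mol: the more downhill half has its saddle points at a median of 37%, the other half at 41%: in this class the bonds have come less far at the saddle points of the more downhill steps; this step is of the more downhill half. Three classes, computed alike and ordered by their median reaction energies, each with that median and, behind it, the median of how far the bonds have come at its saddle points: a 1,3-dipolar cycloaddition of a nitrile imine to an alkene, 273 steps: -56.0 kcal/mol, 23%; this step's class, 415 steps: -20.9 kcal/mol, 39%; a 1,3-shift of a silyl group from nitrogen to oxygen, 46 steps: +9.2 kcal/mol, 51%. A next step of this step's class has 9 points to allow for around the class's median: eight of ten or more of its steps keep within that; less far the more downhill that next step is.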